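The three-atom partner `[N-:8]=[N+:1]=[O:7]` is a chain with N1 in the middle, carrying the formal positive charge, and N8 at one end, carrying the formal negative charge; O7 is the other end. The second partner `C[C:5](C)=[CH:4]C=O` has a carbon-carbon double bond between C5 and C4. C5 bears two methyl groups and no hydrogen. C4 bears one hydrogen and the aldehyde group.

The product `C[C:5]1(C)[O:7][N:1]=[N:8][C@H:4]1C=O` is a ring made of C5, O7, N1, N8 and C4. Two bonds form: O7-C5 closes at the carbon with the two methyl groups, and N8-C4 closes at the carbon next to the aldehyde. C5-C4 drops to a single bond, and so does N1-O7. The methyl groups and the aldehyde group stay where they were, now as substituents on ring carbons. At the transition state the reacting atoms form a ring of five atoms, and the aldehyde carbonyl group is s-cis to the reacting C5-C4 double bond.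

Several things are open. How high is the climb? Where on the path does the saddle point lie? Do the two new bonds close one after the other or side by side?

Two conventions are needed for the walk along the path. On energies: unless something else is named, an energy here is an electronic energy at B3LYP-D3(BJ)/def2-SVP in the gas phase, and a barrier is counted from the complex of the two partners. On the bonds: by bond order is meant the Wiberg bond order in the IAO basis, by charge the IAO charge.

Start on the reactant side and look at the two gaps, from O7 to the dimethyl carbon and from N8 to the carbon beside the aldehyde. In the calculation, at 26% of the stretch of the path in which the bonds change the electronic energy at B3LYP-D3(BJ)/def2-SVP in the gas phase is 24.5 kcal/mol above the complex of the two partners, with O7-C5 at 2.20 Å (bond order 0.17), N8-C4 at 2.25 Å (0.19).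

Where does the top of the path come? According to the computed path, the transition state comes at 47% of the stretch of the path in which the bonds change. Judged by how far the bond changes have come, the transition state is central.

How high is that top? The saddle point stands at a barrier in electronic energy above the complex of the two partners at B3LYP-D3(BJ)/def2-SVP in the gas phase that comes to 28.7 kcal/mol. A single-point energy on the same geometry yields a barrier in electronic energy above the complex of the two partners at ωB97M-V/def2-TZVP//B3LYP-D3(BJ)/def2-SVP in the gas phase that comes to 31.5 kcal/mol.

Now pass over the top and look at the same two contacts on the product side, where the ring is closing. There, at 74% of the stretch of the path in which the bonds change the electronic energy at B3LYP-D3(BJ)/def2-SVP in the gas phase is 21.1 kcal/mol above the complex of the two partners, with O7-C5 at 1.77 Å (bond order 0.63), N8-C4 at 1.77 Å (0.74).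

What remains is the question of sequence. Is there a stretch of the path in which one end of the three-atom chain is attached and the other is still free? The bond orders followed along the whole path settle the number of stages: along the path the bonds change in one stage. For the two new bonds themselves, along the path N8-C4 and O7-C5 change together.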